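Exam question: follow the step below from the reactant end of its path to the product end, name the bonds that change, and give the place of the transition state and the height of the barrier.

At the reactant end stand two separate molecules, the alpha-oxoketene `CC(=O)c1ccc([C:2](=[O:6])[CH:5]=[C:10]=[O:8])cc1` and the alkyne `CO[C:7]#[CH:1]`. The reaction as drawn is `CC(=O)c1ccc([C:2](=[O:6])[CH:5]=[C:10]=[O:8])cc1.CO[C:7]#[CH:1]>>CO[c:7]1[c:10](=[O:8])[cH:5][c:2](-c2ccc(C(C)=O)cc2)[o:6][cH:1]1`. As drawn, from left to right, this step is a [4+2] cycloaddition of an alpha-oxoketene with an alkyne to a 4H-pyran-4-one.

In the alpha-oxoketene, a benzene ring carries an acetyl group and, para to it, the carbonyl carbon C2. C2 bears O6 through a double bond and is joined by a single bond to C5, which carries one hydrogen. C5 is doubly bonded to C10, and C10 is doubly bonded to O8. The chain O6, C2, C5, C10 thus has O6 and C10 at its ends. In the alkyne, C7 carries the methoxy group, C1 carries a hydrogen, and the two are joined by a triple bond.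

Two bonds form: O6-C1 and C10-C7. The product holds a six-membered ring with one oxygen in it. Going round that ring, one meets O6, C2, C5, C10, C7 and C1. Comparing the two drawings, O6-C2 drops to a single bond, C5-C10 drops to a single bond, and C2-C5 rises to a double bond. C1-C7 is triple in the alkyne and double in the ring. The acetyl group and the methoxy group are drawn alike on both sides.

The numbers on this path need a convention: unless something else is named, an energy here is an electronic energy at B3LYP-D3(BJ)/def2-SVP in the gas phase, and a barrier is counted from the complex of the two partners. For the bonds, by bond order is meant the Wiberg bond order in the IAO basis.

Look at O6-C1 and C10-C7, the two bonds that form. 24% into the stretch of the path in which the bonds change, the electronic energy at B3LYP-D3(BJ)/def2-SVP in the gas phase stands at 21.2 kcal/mol above the complex of the two partners; O6-C1 is 2.25 Å long (bond order 0.13), C10-C7 is 2.22 Å long (0.21).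

Where does the transition state lie? The transition state comes at 33% of the stretch of the path in which the bonds change. How far have the bond changes come there? Judged by how far the bond changes have come at the transition state, 25% on average (under 40% early, over 60% late), the transition state is early; the per cent of the stretch says where it lies on the way, which is another measure. How high is the barrier? The calculation gives a barrier of 22.1 kcal/mol in electronic energy above the complex of the two partners at B3LYP-D3(BJ)/def2-SVP in the gas phase, next to a barrier of 28.5 kcal/mol in electronic energy above the complex of the two partners at ωB97M-V/def2-TZVP//B3LYP-D3(BJ)/def2-SVP in the gas phase. Along the path the bonds change in one stage.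

Turn again to O6-C1 and C10-C7. 99% into the stretch of the path in which the bonds change, the electronic energy at B3LYP-D3(BJ)/def2-SVP in the gas phase stands at 33.8 kcal/mol below the complex of the two partners; O6-C1 is 1.47 Å long (bond order 0.98), C10-C7 is 1.51 Å long (0.97). At 99% of that stretch the path is not yet at its end: the energy there lies 28.3 kcal/mol above the minimum at the product end of the path. The computed step has a -62.1 kcal/mol reaction energy in electronic energy between the minima at the two ends of the path at B3LYP-D3(BJ)/def2-SVP in the gas phase.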